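`C=CC[N+:4](=[CH2:6])[O-:9].C1CC1[CH:7]=[CH2:2]`

As drawn, two groups sit on the reacting atoms: an allyl group on the nitrogen N4 and a cyclopropyl group on the alkene carbon C7. The whole change is `C=CC[N+:4](=[CH2:6])[O-:9].C1CC1[CH:7]=[CH2:2]>>C=CC[N:4]1[CH2:6][CH2:2][C@@H:7](C2CC2)[O:9]1`. As drawn, from left to right, this step is a 1,3-dipolar cycloaddition of a nitrone to an alkene.

In the nitrone `C=CC[N+:4](=[CH2:6])[O-:9]`, N4 carries a formal positive charge and three substituents: the allyl group, O9, and C6, to which it is double-bonded. The allyl group is attached to N4 through its methylene carbon, and its own carbon-carbon double bond stands apart from the reacting atoms. O9 carries the formal negative charge and is bonded to N4 alone. C6 is a methylene end, bearing two hydrogens and no other group. In the alkene `[CH2:2]=[CH:7]C1CC1`, C2 is likewise a methylene end, and C7 bears one hydrogen and the cyclopropyl group. That group is a ring of three carbons, joined to the alkene through one of them. The substituent of the alkene therefore stands on C7 and next to C2.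

Read along the nitrone, C6, N4 and O9 form the three-atom unit that adds across C2 and C7. Two bonds form in this step. C6-C2 forms between the two methylene ends, and O9-C7 forms between the oxygen and the carbon bearing the cyclopropyl group. In the same step C6-N4 drops to a single bond, and C2-C7 drops to a single bond. The product `C=CC[N:4]1[CH2:6][CH2:2][C@@H:7](C2CC2)[O:9]1` is a saturated ring of five atoms, running N4, C6, C2, C7, O9 and closed by the bond between O9 and N4. Its drawing carries neither formal charge. C7 is a stereocentre in the product, with the configuration as drawn, and bears the cyclopropyl group, one hydrogen, O9 and C2. N4 keeps the allyl group, now as the substituent on the ring nitrogen. The allyl double bond and the three-membered ring stand in the product as they stand in the reactants. The transition state is endo, and at the saddle point the reacting atoms form a ring of five atoms.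

Counted from the complex of the two partners, the energies are electronic, at B3LYP-D3(BJ)/def2-SVP in the gas phase; how far a bond has come is measured by the share made of its change in Wiberg bond order from end to end of the path. The step has a barrier of 15.4 kcal/mol and a reaction energy of -23.9 kcal/mol. The saddle point has C6-C2 at 2.15 Å (bond order 0.42) and O9-C7 at 2.20 Å (bond order 0.31). 37%: so far, on the mean, the two forming bonds have come at the saddle point; over 415 steps of the class, computed alike, the median is 39%, and the middle eight tenths run from 30% to 42%: this step lies inside that span. These steps split at their median reaction energy, -20.9 kcal/mol: the more downhill half has its saddle points at a median of 37%, the other half at 41%: in this class the bonds have come less far at the saddle points of the more downhill steps; this step is of the more downhill half. Beside two other classes computed alike, from the most downhill on, each with its median reaction energy and the median of how far the bonds have come at its saddle points: 123 steps of the kind a 1,3-dipolar cycloaddition of an azomethine ylide to an alkyne: -67.2 kcal/mol, 21%; this step's own class, 415 steps: -20.9 kcal/mol, 39%; 45 steps of the kind a loss of dihydrogen from a cyclohexa-1,4-diene to an arene: -3.4 kcal/mol, 47%. In this step's class the bonds have come within 9 points of the class's median in eight of ten or more of the steps: so much to allow for on a next step of the class; less far the more downhill that next step is.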